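Let me write the step out: `C[S@@:6](=[O:5])[C:3](C)(CCC(F)(F)F)[CH3:4]>>C[S:6][OH:5].C[C:3](CCC(F)(F)F)=[CH2:4]`.

H4-O5 has to form. H4-C4 has to break, and C3-S6 has to break too. C4-C3 rises to a double bond in the alkene, and S6-O5 drops to a single bond. Now I read the atoms. C3 is the carbon on sulfur, and it also carries a methyl group, C4 and the chain that ends in the trifluoromethyl group. C4 is a methyl carbon in the reactant, and H4 is one of its hydrogens. O5 is the oxygen on S6. So H4 passes from C4 to O5, and S6 parts from C3. One molecule gives two. The sulfur product keeps its methyl group and ends with the former H4 on O5. The other product is the alkene, with its chain intact.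

The step drawn here, read from left to right, is a sulfoxide syn elimination.

The saddle point and the minima on both sides were optimised at B3LYP-D3(BJ)/def2-SVP, in the gas phase. Every other level I use is a single point on those structures. How high is the barrier at the geometry's own level? What do the other levels give on the same structures? How far does each stand from the first number?

I fix my convention now: unless something else is named, barriers are counted from the reactant at its lowest located minimum and given in electronic energy, in the gas phase, at B3LYP-D3(BJ)/def2-SVP. For this saddle point I start from a barrier of 22.6 kcal/mol above the reactant at its lowest located minimum, in electronic energy at B3LYP-D3(BJ)/def2-SVP in the gas phase.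

I take the other levels in order of their names. The first single point brings a barrier of 21.4 kcal/mol above the reactant at its lowest located minimum, in electronic energy at B3LYP/def2-SVP//B3LYP-D3(BJ)/def2-SVP in the gas phase. Another basis set brings a barrier of 27.0 kcal/mol above the reactant at its lowest located minimum, in electronic energy at B3LYP-D3(BJ)/6-31G(d)//B3LYP-D3(BJ)/def2-SVP in the gas phase. The next basis set on my list comes with a barrier of 28.5 kcal/mol above the reactant at its lowest located minimum, in electronic energy at B3LYP-D3(BJ)/def2-TZVP//B3LYP-D3(BJ)/def2-SVP in the gas phase. The last name on my list is a new one, and the calculation has a barrier of 31.1 kcal/mol above the reactant at its lowest located minimum, in electronic energy at M06-2X/6-31G(d)//B3LYP-D3(BJ)/def2-SVP in the gas phase.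

Now the two sides of the reaction, since two molecules leave and one enters. I begin at the geometry's own level with a reaction energy that comes to 13.6 kcal/mol between the separate, relaxed molecules of the two sides, in electronic energy at B3LYP-D3(BJ)/def2-SVP in the gas phase. The first single point brings a reaction energy that comes to 3.8 kcal/mol between the separate, relaxed molecules of the two sides, in electronic energy at B3LYP/def2-SVP//B3LYP-D3(BJ)/def2-SVP in the gas phase. Next on the list stands a reaction energy that comes to 17.5 kcal/mol between the separate, relaxed molecules of the two sides, in electronic energy at B3LYP-D3(BJ)/6-31G(d)//B3LYP-D3(BJ)/def2-SVP in the gas phase. After that I have a reaction energy that comes to 16.9 kcal/mol between the separate, relaxed molecules of the two sides, in electronic energy at B3LYP-D3(BJ)/def2-TZVP//B3LYP-D3(BJ)/def2-SVP in the gas phase. The list closes with a reaction energy that comes to 15.7 kcal/mol between the separate, relaxed molecules of the two sides, in electronic energy at M06-2X/6-31G(d)//B3LYP-D3(BJ)/def2-SVP in the gas phase.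

Back to the saddle point. I want each barrier set against the geometry's own level, in the same order. I begin with the first single point: in electronic energy in the gas phase, the change from B3LYP-D3(BJ)/def2-SVP to B3LYP/def2-SVP//B3LYP-D3(BJ)/def2-SVP lowers the barrier, counted from the reactant at its lowest located minimum, by 1.2 kcal/mol. Then comes the first change of basis set: in electronic energy in the gas phase, the change from B3LYP-D3(BJ)/def2-SVP to B3LYP-D3(BJ)/6-31G(d)//B3LYP-D3(BJ)/def2-SVP raises the barrier, counted from the reactant at its lowest located minimum, by 4.4 kcal/mol. The second change of basis set is next: in electronic energy in the gas phase, the change from B3LYP-D3(BJ)/def2-SVP to B3LYP-D3(BJ)/def2-TZVP//B3LYP-D3(BJ)/def2-SVP raises the barrier, counted from the reactant at its lowest located minimum, by 5.9 kcal/mol. I end with the new name on the list: in electronic energy in the gas phase, the change from B3LYP-D3(BJ)/def2-SVP to M06-2X/6-31G(d)//B3LYP-D3(BJ)/def2-SVP raises the barrier, counted from the reactant at its lowest located minimum, by 8.5 kcal/mol.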